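The question is which bonds change in `C1CC[CH:1]=[N+:8]([O-:2])C1.FC(F)(F)[N:7]=[CH2:3]>>FC(F)(F)[N:7]1[O:2][N:8]2CCCC[C@@H:1]2[CH2:3]1`, how far each has come at the transition state, how high the barrier is and where the step ends.

C1-C3 and O2-N7 have to form. As drawn, no bond breaks outright. C1-N8 drops to a single bond, and C3-N7 drops to a single bond. As drawn, from left to right, this step is a 1,3-dipolar cycloaddition of a nitrone to an imine. This way round is one of two ways in which these two partners could add; calculation alone does not settle which way such partners take in an experiment. Partner A is `[O-:2][N+:8]1=[CH:1]CCCC1`, which bears C1, O2 and N8, and partner B is `[CH2:3]=[N:7]C(F)(F)F`, which bears C3 and N7.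

Now the groups on the reacting atoms. O2 carries the formal negative charge and N8 the formal positive charge, and C1 is the ring carbon doubly bonded to N8. C3 is a methylene end, and the trifluoromethyl group stands on N7. C3 joins C1 and N7 joins O2, so one new ring closes through C1, C3, N7, O2 and N8, and the product is `FC(F)(F)N1C[C@H]2CCCCN2O1`. Do the two new bonds arise in a single event, and which of them has come further at the saddle point? Which partner gives electrons, and what does it cost to bend each partner into shape?

Before the answers, a word on terms: the charges are IAO charges and the bond orders are of Wiberg's kind, in the IAO basis, at B3LYP-D3(BJ)/def2-SVP. The path runs in one stage, and the transition state is central. The exo saddle point has lengths of 1.87 Å for C1-C3 and 2.25 Å for O2-N7 at the transition state. Then come a C1-C3 distance of 1.55 Å at the product end of the path and an O2-N7 distance of 1.54 Å. Along the path C1-C3 changes before O2-N7. C1-C3 stands at 59% of its change in bond order at the transition state, while O2-N7 stands at 29% of its change in bond order.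

Turning to the flow of electrons between the two molecules, partner A has given up 0.25 e of charge at the transition state, and partner B has taken up 0.25 e of charge at the transition state. The orbitals of the separate partners give a second view of the same question: the gap from the HOMO of partner A to the LUMO of partner B at B3LYP-D3(BJ)/def2-SVP, 3.9 eV, is smaller than the gap from the HOMO of partner B to the LUMO of partner A at B3LYP-D3(BJ)/def2-SVP, 7.9 eV.

How high is the climb? Energies are given in electronic energy at ωB97M-V/def2-TZVP//B3LYP-D3(BJ)/def2-SVP in the gas phase and a barrier is counted from the separated molecules, unless something else is named. The calculation arrives at an 11.1 kcal/mol barrier in electronic energy above the separated molecules at ωB97M-V/def2-TZVP//B3LYP-D3(BJ)/def2-SVP in the gas phase.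

What does the bending cost? Here the 15.9 kcal/mol of electronic energy to distort partner A, the 15.2 kcal/mol of electronic energy to distort partner B and the electronic interaction energy of -26.4 kcal/mol between them add up to the barrier of 4.7 kcal/mol in electronic energy above the separated molecules at B3LYP-D3(BJ)/def2-SVP in the gas phase.

Where does the step end? The path closes at the product with a reaction energy of -3.0 kcal/mol in electronic energy between the separate, relaxed molecules of the two sides at ωB97M-V/def2-TZVP//B3LYP-D3(BJ)/def2-SVP in the gas phase.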